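Question: how high is the barrier of this step, and which numbers can stand for that one barrier?

The ring in which the bonds change has six atoms, and the reaction as drawn names them: `O=S(=O)(c1ccccc1)/[CH:2]=[CH:5]/[CH:4]=[CH2:6].FC(F)[CH:9]=[O:3]>>O=S(=O)(c1ccccc1)[C@@H:2]1[CH:5]=[CH:4][CH2:6][O:3][C@H:9]1C(F)F`.

As drawn, from left to right, this step is a hetero-Diels-Alder reaction of a diene with a heterodienophile.

Four of the six atoms, C2, C5, C4 and C6, make up the carbon chain of the first molecule. C2 carries the phenylsulfonyl group, and C6 is the methylene end. The other two atoms, C9 and O3, are the double-bonded pair of the second molecule, and C9 carries the difluoromethyl group. The new bond C2-C9 joins the two molecules at one side of the ring, and the new bond C6-O3 closes it at the other. C9-O3 drops to a single bond. C2-C5 and C4-C6 each drop to a single bond, and C5-C4 rises to a double bond. The ring of the product therefore holds O3 between C6 and C9. The saddle point has the exo shape, with the difluoromethyl group as its reference group.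

How high does that saddle point stand, and from where is its height counted? For the energies, the level is ωB97M-V/def2-TZVP//B3LYP-D3(BJ)/def2-SVP in the gas phase, the energies are given in electronic energy and a barrier is counted from the separated molecules, unless something else is named. The saddle point of this step stands at a barrier of 22.3 kcal/mol at ωB97M-V/def2-TZVP//B3LYP-D3(BJ)/def2-SVP in the gas phase, in electronic energy, above the separated molecules.

The two partners also form a complex at the reactant end of the path, and this minimum is a starting point of its own. The same saddle point carries a barrier of 27.2 kcal/mol at ωB97M-V/def2-TZVP//B3LYP-D3(BJ)/def2-SVP in the gas phase, in electronic energy, above the complex of the two partners. How far apart do the two zeros lie at the level of the geometries? Counted from the complex of the two partners the barrier in electronic energy at B3LYP-D3(BJ)/def2-SVP in the gas phase is 10.3 kcal/mol higher than counted from the separated molecules. One caution: in a basis of this size each partner borrows the other's basis functions once the two are close, which lowers the complex and the transition state by a few kcal/mol against the separated molecules (basis-set superposition).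

The next thing to vary is the level of theory, with the structures held fixed. On the geometries optimised at B3LYP-D3(BJ)/def2-SVP, the saddle point's and those of the minima on both sides, the barrier in electronic energy above the separated molecules in the gas phase comes to 12.0 kcal/mol at B3LYP-D3(BJ)/def2-SVP, 22.3 kcal/mol at B3LYP/6-31G(d), 22.1 kcal/mol at M06-2X/def2-TZVP, 22.2 kcal/mol at ωB97X-D/6-311+G(d,p) and 22.3 kcal/mol at ωB97M-V/def2-TZVP.

Each of these levels can also be set against the level of the geometries. Taking them one at a time, going from B3LYP-D3(BJ)/def2-SVP to B3LYP/6-31G(d)//B3LYP-D3(BJ)/def2-SVP, in electronic energy in the gas phase, raises the barrier, counted from the separated molecules, by 10.3 kcal/mol. Next, going from B3LYP-D3(BJ)/def2-SVP to M06-2X/def2-TZVP//B3LYP-D3(BJ)/def2-SVP, in electronic energy in the gas phase, raises the barrier, counted from the separated molecules, by 10.1 kcal/mol. The third comparison is this: going from B3LYP-D3(BJ)/def2-SVP to ωB97X-D/6-311+G(d,p)//B3LYP-D3(BJ)/def2-SVP, in electronic energy in the gas phase, raises the barrier, counted from the separated molecules, by 10.2 kcal/mol.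

Where does the step lead?

The step shows a reaction energy of -26.9 kcal/mol at ωB97M-V/def2-TZVP//B3LYP-D3(BJ)/def2-SVP in the gas phase, in electronic energy, between the minima at the two ends of the path.

The step also shows a reaction energy of -25.4 kcal/mol at B3LYP-D3(BJ)/def2-SVP in the gas phase, in electronic energy, between the minima at the two ends of the path.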